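`CC(=O)[C@@H:4]([CH:3]=[CH2:6])[O:5][C:1](C)=[CH2:9]`

A: The forecaster's first thought was a cyclic shift: it pictured O5, C1 and C9 on one side and C4, C3 and C6 on the other closing up into one array. Here is the starting material, `CC(=O)[C@@H:4]([CH:3]=[CH2:6])[O:5][C:1](C)=[CH2:9]`.

B: And the bookkeeping, read off the drawing?

A: O5-C4 breaks and C9-C6 forms. C1-O5 rises to a double bond, and so does C4-C3. C9-C1 drops to a single bond, and so does C3-C6. The product is `CC(=O)/[CH:4]=[CH:3]\[CH2:6][CH2:9][C:1](C)=[O:5]`, with two ketone groups and an alkene between C4 and C3.

B: Which substituents did the forecaster weigh?

A: Two. The forecaster reasoned that the methyl group on C1 should support the carbonyl character growing at that carbon, so that the barrier would come down somewhat. The forecaster thought that the acetyl group on C4 would pull electrons away from the carbon that gives up the oxygen. It reasoned that the same group could spread out the allylic character of C4, C3 and C6 as the bond to oxygen gives way. The forecaster concluded that the acetyl group should not add much to the barrier.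

B: The path asked for is the boat, with the carbonyl of the acetyl group on C4 s-cis to the forming C4-C3 double bond. What did it make of that?

A: The forecaster argued that a boat should lie above a chair, since the two three-atom fragments would eclipse and approach closely. It expected the s-cis arrangement to add some further contact with the chain. The forecaster assumed an ordinary chair value as its base, and it expected the boat to stand somewhat above that.

B: And the geometry at the top?

A: The forecaster pictured a somewhat dissociative saddle point. It expected the carbon-oxygen bond to be clearly stretched, and it expected the new carbon-carbon contact to be the longer of the two distances. The forecaster thought that the bond orders would be roughly midway in their transfer, so it guessed a central transition state.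

B: Then to the optimised structure. Is it a proper saddle point of that shape?

A: The reacting atoms form a ring of six atoms in a boat, and the structure has a single imaginary frequency of 345i cm-1.

B: Start with the bond that breaks. Where does it begin?

A: The calculation has O5-C4 at 1.42 Å at the reactant end of the path. At the top of the path it finds O5-C4 at 1.95 Å at the transition state. On this distance, the forecast of 2.00 Å for O5-C4 was 0.05 Å too long, which counts as a hit.

B: Now the bond that forms.

A: The saddle point shows C9-C6 at 2.57 Å, and the finished bond is C9-C6 at 1.55 Å at the product end of the path. The blind forecast of 2.25 Å for C9-C6 at the transition state was 0.32 Å too short.

B: What moves in the imaginary mode?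

A: Both distances. Of the stretching of the two forming and breaking bonds in the imaginary mode, O5-C4 makes up 55%.

B: How high is the climb? State the convention before the number.

A: For every energy here, barriers are counted from the reactant at its lowest located minimum; unless something else is named they are given in free energy (low modes after Grimme, 1 atm), in the gas phase, at ωB97M-V/def2-TZVP//B3LYP-D3(BJ)/def2-SVP. The boat path comes out with a barrier of 33.9 kcal/mol in free energy (low modes after Grimme, 1 atm) above the reactant at its lowest located minimum at ωB97M-V/def2-TZVP//B3LYP-D3(BJ)/def2-SVP in the gas phase. Against that figure, the blind forecast of 32.0 kcal/mol for the barrier in free energy (low modes after Grimme, 1 atm) above the reactant at its lowest located minimum at ωB97M-V/def2-TZVP//B3LYP-D3(BJ)/def2-SVP in the gas phase was 1.9 kcal/mol too low, which counts as a hit.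

B: And the other side of the hill?

A: The computed balance is a reaction energy of -19.9 kcal/mol in free energy (low modes after Grimme, 1 atm) between the separate, relaxed molecules of the two sides at ωB97M-V/def2-TZVP//B3LYP-D3(BJ)/def2-SVP in the gas phase.

B: Lengths alone do not say how far each bond has come. What do the bond orders give, and of which kind are they?

A: A word on definitions: the bond orders are of Wiberg's kind, in the IAO basis and the charges are IAO charges, at B3LYP-D3(BJ)/def2-SVP. The two bonds of the drawing appear as O5-C4 with a bond order of 0.41 at the transition state and C9-C6 with a bond order of 0.22.

B: As shares of the whole change?

A: O5-C4 has made 56% of its change in bond order, while C9-C6 has made 22% of its change in bond order.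

B: The four bonds that only change order?

A: The optimised structure has C1-O5 with a bond order of 1.32 and C4-C3 with a bond order of 1.33. The two old double bonds appear as C9-C1 with a bond order of 1.55 and C3-C6 with a bond order of 1.61.

B: Does oxygen pick up charge on the way?

A: The analysis assigns a charge of -0.35 e on O5 at the reactant end of the path and a charge of -0.44 e on O5 at the transition state.

B: Last question: where on the path does the saddle point sit?

A: On average the two forming and breaking bonds stand at 39% of their change in bond order. Regarding its position, the blind forecast that the transition state would be central does not hold: the transition state is early.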